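How high is the barrier when this nitrile oxide adds to this alkene, and how far does that number shift with its surroundings?

Begin with the ring in which the bonds change: at the transition state of `CC(=O)[C:1]#[N+:8][O-:4].CS[C:6](C)=[CH2:5]>>CS[C@:6]1(C)[C:1](C(C)=O)=[N:8][O:4][CH2:5]1`, the reacting atoms form a ring of five atoms, three from the nitrile oxide and two from the alkene. Now take the partners in turn. In `CC(=O)[C:1]#[N+:8][O-:4]`, the chain to watch is C1, N8, O4: C1 carries the acetyl group and is joined to N8 by a triple bond, N8 bears a formal plus charge, and O4 at the end of the chain bears a formal minus charge. In `[CH2:5]=[C:6](C)SC`, the double bond joins C5 and C6. C5 is a plain methylene end, and C6 carries a methyl group and a methylthio group.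

Each end of the three-atom chain takes a new partner, and the alkene offers two carbons. Two pairings can be drawn, and the product `CS[C@@:6]1(C)[CH2:5][O:4][N:8]=[C:1]1C(C)=O` shows one of them: C1-C6 forms and O4-C5 forms. Walk around the drawn product ring: C1, N8, O4, C5, C6 and back to C1, five atoms in all. The acetyl group stays on C1, and its carbonyl keeps its double bond. C6 is a stereocentre in the product, with four different groups on it: the methylthio group, the methyl group, C5 and C1. Both formal charges are gone from the drawing of the product. All of these changes belong to the same step, which has one saddle point.

Each number in a solvent rests on single points at the gas-phase geometries, in electronic energy at B3LYP-D3(BJ)/def2-SVP, and is set against the gas phase; the barrier is counted from the complex of the two partners; up to 0.5 kcal/mol counts as about the same. Here the calculation finds a barrier of 21.9 kcal/mol in the gas phase. With the conductor-like model, acetonitrile lowers the barrier by 0.5 kcal/mol; toluene lowers it by 0.3 kcal/mol: both count as about the same as in the gas phase. With SMD, acetonitrile lowers the barrier by 0.4 kcal/mol; toluene raises it by 0.2 kcal/mol: both count as about the same as in the gas phase. For each solvent the two continuum models, the conductor-like one and SMD, give barriers within 0.5 kcal/mol of each other. The charges are IAO charges. The labelled atoms are C1, N8 and O4 of the nitrile oxide and the alkene carbons C5 and C6; at them C1-C6 and O4-C5 form, C1-N8 drops from a triple bond to a double bond, and C6-C5 drops to a single bond. Signs aside, the labelled atoms bear 0.27 e less charge at the transition state than at the reactant end of the path. In every 100 steps computed alike whose labelled atoms bear over 0.10 e less charge, signs aside, at the transition state, acetonitrile in the conductor-like model lowers the barrier in 31, raises it in 33 and leaves it about the same in 36: this step belongs to the 36 with about the same barrier; in SMD acetonitrile leaves this step's barrier about the same.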